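`CC(C)/[CH:3]=[S+:5]/[O-:4].CN(C)C(=O)[C:8]#[CH:9]`

Start with the five reacting atoms that form a ring at the saddle point of this reaction: C3, S5 and O4 from one molecule, C8 and C9 from the other, in `CC(C)/[CH:3]=[S+:5]/[O-:4].CN(C)C(=O)[C:8]#[CH:9]>>CC(C)[C@H:3]1[S:5][O:4][CH:9]=[C:8]1C(=O)N(C)C`.

The step drawn here, read from left to right, is a 1,3-dipolar cycloaddition of a sulfine (a thiocarbonyl oxide) to an alkyne.

Take the sulfine. Its three reacting atoms run C3, S5, O4 in a row. C3 carries one hydrogen and an isopropyl group, and a double bond joins it to S5. S5 bears a formal positive charge, O4 bears a formal negative charge, and the bond between them is drawn single.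

And the alkyne? It is a terminal one. C9 carries a hydrogen, C8 carries the carbonyl carbon of a dimethylamide group, and a triple bond joins C8 to C9. The isopropyl group and the dimethylamide group both stand outside the ring of reacting atoms.

Which atom meets which? C3 bonds to C8, the alkyne carbon with the amide on it, and O4 bonds to C9, the alkyne carbon with the hydrogen on it. So two bonds form, C3-C8 and O4-C9. C3-S5 drops to a single bond. C8-C9 drops to a double bond. S5-O4 is drawn as a single bond on both sides of the arrow.

What is new on the right? You now have a five-membered ring with sulfur bonded to oxygen and a carbon-carbon double bond between C8 and C9. C3 now bears C8 as a new neighbour and is drawn as a stereocentre, C9 bears O4, and neither S5 nor O4 carries a formal charge.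

In this class two molecules meet at the saddle point; level, geometries and harmonic frequencies: B3LYP-D3(BJ)/def2-SVP, gas phase; both barriers count from the separated molecules.

The energy that vibrations keep at absolute zero, the zero-point energy, differs between starting point and saddle point: that difference is added.

In electronic energy 5.3 kcal/mol, with zero-point energy 6.5 kcal/mol: this reaction's correction comes to +1.2 kcal/mol.

In the 615 reactions counted for this class the median correction is +1.0 kcal/mol, four in five from +0.7 kcal/mol to +1.3 kcal/mol.

What to try on a further reaction of the class: add 1.0 kcal/mol, allow a margin of 0.3 kcal/mol; at least four cases in five stayed inside that.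

Here: 5.3 kcal/mol plus 1.0 kcal/mol makes 6.3 kcal/mol, against 6.5 kcal/mol computed: 0.2 kcal/mol apart, inside the margin.

How often such an estimate holds was counted on some computed cases of the class; for further cases it may hold less often.

Oxidised sulfur needs a larger basis than def2-SVP. With the geometries unchanged, a better level, ωB97M-V/def2-TZVP, gives this step an electronic barrier of 16.7 kcal/mol.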